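The forecaster saw the structures, the bonds that change, the level and the medium. It saw no number from the calculation. I begin where it began, with the drawing. The step as drawn is `COC[C@@H:9](C(C)C)[C:5](=O)[N:1]=[N+:2]=[N-:3]>>COC[C@@H:9](C(C)C)[N:1]=[C:5]=O.[N:2]#[N:3]`. As drawn, from left to right, this step is a Curtius rearrangement.

I read the left side. C5 is a carbonyl carbon. It carries its oxygen, it carries C9, and it carries the azide chain through N1. The chain runs N1, N2, N3. C9 is a stereocentre with a hydrogen, an isopropyl group and a methoxymethyl arm.

Now the right side. C9 is bonded to N1. C5 stands between N1 and the oxygen, in an isocyanate. N2 and N3 have left as dinitrogen. I count the changes. Two bonds break: C9-C5 and N1-N2. One bond forms: C9-N1. C5-N1 rises to a double bond, and N2-N3 rises to a triple bond. I commit to that reading and move on.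

I turn to what the forecaster reasoned. The forecaster expected C9-C5 to be stretched a little past a normal single bond at the transition state. It expected the loss of dinitrogen to be fairly advanced there, with N1-N2 clearly lengthened. The forecaster concluded that the transition state would be central, since nitrogen loss would lead and carbon migration would lag. The forecaster argued that the cost of breaking the nitrogen-nitrogen bond would set the barrier. It reasoned that the substituted carbon C9 would share a developing electron deficiency and so lower that barrier a little.

Those are the expectations I carry. Now the calculation, and I take the energy of the step to begin with. Energies are given in enthalpy at ωB97M-V/def2-TZVP//B3LYP-D3(BJ)/def2-SVP in the gas phase, unless something else is named, and a barrier is counted from the reactant at its lowest located minimum. I want the overall balance between the two sides. The calculation has a reaction energy in enthalpy between the separate, relaxed molecules of the two sides at ωB97M-V/def2-TZVP//B3LYP-D3(BJ)/def2-SVP in the gas phase that comes to -56.0 kcal/mol.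

How high is the saddle point? Keeping the structures of the saddle point and of the minima on both sides as B3LYP-D3(BJ)/def2-SVP gave them, the barrier in enthalpy above the reactant at its lowest located minimum in the gas phase is 32.6 kcal/mol at B3LYP-D3(BJ)/def2-SVP, 27.7 kcal/mol at B3LYP-D3(BJ)/6-31G(d), 27.4 kcal/mol at M06-2X/6-311+G(d,p), 29.2 kcal/mol at ωB97X-D/6-311+G(d,p) and 25.3 kcal/mol at ωB97M-V/def2-TZVP. The blind forecast of 27.5 kcal/mol for the barrier in enthalpy above the reactant at its lowest located minimum at ωB97M-V/def2-TZVP//B3LYP-D3(BJ)/def2-SVP in the gas phase lies 2.2 kcal/mol over the calculated value.

Does a surrounding medium shift the height? I check that next. Going from the gas phase to the SMD (solvation model based on density) continuum model of acetonitrile at B3LYP-D3(BJ)/def2-SVP, in electronic energy, moves the barrier, counted from the reactant at its lowest located minimum, by 0.5 kcal/mol, which counts as about the same. One more check: going from the gas phase to the SMD (solvation model based on density) continuum model of toluene at B3LYP-D3(BJ)/def2-SVP, in electronic energy, moves the barrier, counted from the reactant at its lowest located minimum, by 0.0 kcal/mol, which counts as about the same.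

Now the geometry of the saddle point, one bond at a time. I take the carbon-carbon bond that must break. The path opens with a C9-C5 distance of 1.51 Å at the reactant end of the path. The saddle point has a C9-C5 distance of 1.59 Å at the transition state. The forecast of 1.78 Å for C9-C5 is 0.19 Å longer than the calculated value.

Next is the nitrogen-nitrogen bond that must break. The path opens with an N1-N2 distance of 1.24 Å at the reactant end of the path. At the saddle point I find an N1-N2 distance of 1.79 Å at the transition state. On this distance, the forecast of 1.55 Å for N1-N2 is 0.24 Å shorter than the calculated value.

The forming bond is the third length I need. The optimised structure has a C9-N1 distance of 2.19 Å. The other end of the path has a C9-N1 distance of 1.44 Å at the product end of the path.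

What moves as the saddle point is crossed? The structure has a single imaginary frequency of 542i cm-1. I split that motion over the three bonds. N1-N2 makes up 76% of the stretching of the three forming and breaking bonds in the imaginary mode. C9-N1 makes up 20% of the stretching of the three forming and breaking bonds in the imaginary mode. C9-C5 makes up 4% of the stretching of the three forming and breaking bonds in the imaginary mode.

Lengths alone leave me short of a measure of progress, so I go to bond orders. Bond orders are Wiberg bond orders in the IAO basis and charges are IAO charges, at B3LYP-D3(BJ)/def2-SVP. The saddle point carries a C9-N1 bond order of 0.15 at the transition state, a C9-C5 bond order of 0.77 and an N1-N2 bond order of 0.49. The bond order of N1-N2 at the transition state, 0.49, is smaller than that of C9-C5, 0.77.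

I also follow one atom of the leaving pair. The path opens with a charge of 0.36 e on N2 at the reactant end of the path. The saddle point has a charge of 0.14 e on N2 at the transition state.

How far has each bond come? N1-N2 has covered 66% of the way to its product bond order. For the carbon-carbon bond, C9-C5 has covered 20% of the way to its product bond order. For the new bond, C9-N1 has covered 15% of the way to its product bond order. The three forming and breaking bonds have made 34% of their change in bond order on average. Along the path C9-C5 lags behind N1-N2. Along the path the bonds change in one stage.

As for the place of the saddle point on the path, the blind forecast that the transition state would be central does not hold: the saddle point is early.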